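`C1N(CCN(C1)C)c1c([c:7]c(c(c1)OC)Nc1nc(ccn1)NC(c1ccccc1)=O)N(C[CH:8]=[CH2:1])C(=O)C=C`

How close do C7 and C8 stand at the transition state of the step below?

The step as drawn is `C1N(CCN(C1)C)c1c([c:7]c(c(c1)OC)Nc1nc(ccn1)NC(c1ccccc1)=O)N(C[CH:8]=[CH2:1])C(=O)C=C>>n1c(ccnc1Nc1[c:7]2[C@@H:8]([CH2:1])CN(C(C=C)=O)c2c(cc1OC)N1CCN(C)CC1)NC(c1ccccc1)=O`.

The drawing shows an attack of an aryl radical on an allyl group that makes a five-membered ring.

In the reactant, C7 is the ring carbon that carries no hydrogen and no substituent. One neighbour of C7 bears the amide nitrogen, and the other bears the nitrogen that links the aryl ring to the pyrimidine. The amide nitrogen also carries the acryloyl group and the allyl group, whose alkene carbons are C8 and C1. The acryloyl double bond is drawn unchanged.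

One bond forms, C8-C7, and C1-C8 falls to a single bond. The new ring holds C7, C8, the methylene carbon on nitrogen, the nitrogen itself and the aryl carbon bearing it, while C1 stands outside this ring as a methylene radical.

How long are these two bonds at the saddle point? The computation shows C8-C7 at 2.31 Å at the transition state, beside C1-C8 of length 1.35 Å at the saddle.

Two other lengths frame the alkene bond: C1-C8 measuring 1.33 Å at the reactant end of the path and C1-C8 measuring 1.48 Å at the product end. The ring bond in the product comes to C8-C7 measuring 1.53 Å in the path's last minimum.

How high is the climb, and what is the energy balance of the closure?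

For the energies, barriers count from the starting minimum, in gas-phase free energy (1 atm, 298 K, Grimme's treatment of low modes).

Geometries and energies stem from a neural network potential, OrbMol v2.

The closure carries a barrier of 6.6 kcal/mol. A single initial conformer stands behind the barrier.

For the balance, the calculation shows a reaction energy that comes to -27.9 kcal/mol between the path's two minima. The potential approximates ωB97M-V in def2-TZVPD.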